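On the azide `COC(=O)[N:9]=[N+:2]=[N-:6]`, N9 carries a methoxycarbonyl group, an ester group, and the chain of nitrogens runs on through N2 to the terminal N6. On the alkene `CCC(=O)/[CH:1]=[CH:4]\C`, C1 and C4 are the two carbons of a double bond, drawn cis. C1 carries the carbonyl carbon of a ketone, whose other side is an ethyl group, and C4 carries a methyl group. Each of these two alkene carbons also bears one hydrogen.

The reaction as drawn is `COC(=O)[N:9]=[N+:2]=[N-:6].CCC(=O)/[CH:1]=[CH:4]\C>>CCC(=O)[C@H:1]1[N:9](C(=O)OC)[N:2]=[N:6][C@H:4]1C`.

As drawn, from left to right, this step is a 1,3-dipolar cycloaddition of an azide to an alkene.

Reading across the arrow, N9 is joined to C1 and N6 is joined to C4. Two bonds form, N9-C1 and N6-C4. C1-C4 drops to a single bond, and N9-N2 drops to a single bond as well. The drawn product holds a ring of five atoms. The methoxycarbonyl group stays on N9, the ketone on C1 and the methyl group on C4, so the ester group and the ketone stand on neighbouring ring atoms.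

To follow this along the path, two conventions come in. What follows is electronic energy at B3LYP-D3(BJ)/def2-SVP in the gas phase, with each barrier counted from the complex of the two partners, wherever nothing else is named. The bond orders are of Wiberg's kind, in the IAO basis. The path runs in one stage. How far apart do N9 and C1 stand, and N6 and C4, near the start? 1% of the way along the stretch of the path in which the bonds change, the electronic energy at B3LYP-D3(BJ)/def2-SVP in the gas phase lies 13.2 kcal/mol above the complex of the two partners; N9-C1 measures 2.54 Å (bond order 0.05), N6-C4 measures 2.58 Å (0.06).

Where does the transition state lie? The transition state comes at 45% of the stretch of the path in which the bonds change. The reacting atoms form a ring of five atoms there. It is s-cis: the non-reacting carbonyl group on C1 has its oxygen on the same side of its bond to C1 as the double bond C1-C4.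

How high is the barrier? The calculation finds a barrier that comes to 23.1 kcal/mol in electronic energy above the complex of the two partners at B3LYP-D3(BJ)/def2-SVP in the gas phase. Beside it stands a barrier that comes to 26.4 kcal/mol in electronic energy above the complex of the two partners at ωB97M-V/def2-TZVP//B3LYP-D3(BJ)/def2-SVP in the gas phase.

How far have the bond changes come at the transition state? Judged by how far the bond changes have come at the transition state, 37% on average (under 40% early, over 60% late), the transition state is early; the per cent of the stretch says where it lies on the way, which is another measure.

What lengths and bond orders do N9-C1 and N6-C4 have at the next point on the way? 49% of the way along the stretch of the path in which the bonds change, the electronic energy at B3LYP-D3(BJ)/def2-SVP in the gas phase lies 23.0 kcal/mol above the complex of the two partners; N9-C1 measures 2.13 Å (bond order 0.35), N6-C4 measures 1.99 Å (0.46). The point at 49% of that stretch is not the path's end: its energy stands 40.5 kcal/mol above the minimum at the product end of the path. The step as a whole carries a -17.5 kcal/mol reaction energy in electronic energy between the minima at the two ends of the path at B3LYP-D3(BJ)/def2-SVP in the gas phase.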